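What has to happen, bond by bond, in `[CH:3]#[N+:9][NH-:6].CC(=O)C1=CC(=O)[CH:7]=[CH:4]C1=O>>CC(=O)C1=CC(=O)[C@@H:7]2[CH:3]=[N:9][NH:6][C@@H:4]2C1=O`, and what does the step come to in energy?

Two bonds have to be made, C3-C7 and N6-C4, while C3-N9 drops to a double bond and C7-C4 drops to a single bond.

As drawn, from left to right, this step is a 1,3-dipolar cycloaddition of a nitrile imine to an alkene.

The left side holds two molecules. The nitrile imine `[CH:3]#[N+:9][NH-:6]` is an open chain of three heavy atoms: C3 carries one hydrogen and is triple-bonded to N9, which bears the formal positive charge, and N6 carries one hydrogen and the formal negative charge. Its partner, `CC(=O)C1=CC(=O)[CH:7]=[CH:4]C1=O`, is a benzoquinone: a six-membered ring with two carbonyl groups opposite each other and an acetyl group on one ring carbon. Its reacting alkene is the ring double bond C7-C4, with one hydrogen on each of the two carbons. Of these two carbons, C4 stands next to the ring carbonyl that is bonded to the acetyl-bearing carbon.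

The right side holds one molecule, `CC(=O)C1=CC(=O)[C@@H:7]2[CH:3]=[N:9][NH:6][C@@H:4]2C1=O`, and it carries no formal charges. A new five-membered ring of C3, N9, N6, C4 and C7 shares the C7-C4 edge with the six-membered ring. C7 and C4 are stereocentres in this product.

Each reaction energy is the difference between the separate, relaxed molecules of the two sides: what the product side has, less what the reactant side has; in this class two molecules become one; energies, geometries and harmonic frequencies alike come from B3LYP-D3(BJ)/def2-SVP, gas phase; 298.15 K, every species an ideal gas at 1 atm.

This step's reaction energy is -58.0 kcal/mol in electronic energy and -39.7 kcal/mol in free energy: a correction of +18.3 kcal/mol.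

Two molecules end as one, so free motion has turned into vibration: the entropy term alone comes to +14.2 kcal/mol; beside the entropy term stands +4.1 kcal/mol of zero-point energy and thermal enthalpy.

Over all 22,021 computed steps in which two molecules become one, whatever their class, none larger than 28 non-hydrogen atoms, the median correction is +18.1 kcal/mol, four in five from +16.1 kcal/mol to +19.7 kcal/mol; for a similar step of a class not counted here: add 18.1 kcal/mol to its electronic reaction energy; margin 2.0 kcal/mol. That count is mostly of cycloadditions, though, and a whole class of any kind can lie outside its margin, often at about 15 kcal/mol.

Within the class, over 324 counted steps, the correction has its median at +19.0 kcal/mol; +18.1 kcal/mol to +20.4 kcal/mol holds four of five; this step's own correction lies inside that range.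

The reaction energy in free energy of a further step of this class is estimated by its electronic reaction energy plus 19.0 kcal/mol, the margin being 1.4 kcal/mol, that range's farthest reach from its median; such a margin covers the correction alone and says nothing of how accurate either reaction energy is.

This step by the coarser rule: -39.9 kcal/mol, against -39.7 kcal/mol from the calculation, a gap of 0.2 kcal/mol, inside that rule's margin of 2.0 kcal/mol.

The class's rule yields -58.0 kcal/mol plus 19.0 kcal/mol, that is -39.0 kcal/mol, and leaves 0.7 kcal/mol to the computed -39.7 kcal/mol: inside the class's margin of 1.4 kcal/mol; here the coarser rule comes nearer.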